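At the reactant end of the path, before any bond has started to change, the molecule is a carbonyl oxide, `CCOC(=O)CC(CC(=O)OCC)=[O+][O-]`, and I read it like any substrate on a scheme: find the reacting atoms, then see what is attached to them. The whole step, with those atoms labelled, is `CCOC(=O)C/[C:3]([CH2:8]C(=O)OCC)=[O+:2]/[O-:6]>>CCOC(=O)C/[C:3](=[CH:8]\C(=O)OCC)[O:2][OH:6]`. As drawn, from left to right, this step is a 1,4-shift of a hydrogen from the syn alkyl group of a carbonyl oxide to its end oxygen.

Start with the carbonyl oxide unit. C3 is its central carbon, double-bonded to O2, and O2 is single-bonded to the end oxygen, O6. As drawn, O2 carries the formal plus charge and O6 the formal minus charge. C3 holds two arms, and as drawn they are the same group: a methylene carrying an ethyl ester. One of these methylenes is labelled C8, and it bears H8, a second hydrogen and its ester group. That ester group is attached directly to a reacting atom. The other arm has no named atoms, and no bond in it changes as drawn; it stays on C3 through the whole step.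

The reacting atoms make a chain: H8 on C8, C8 on C3, C3 on O2, O2 on O6. Now the bond changes. H8-O6 forms at the end oxygen, which starts out bonded to O2 alone. H8-C8 breaks, leaving C8 with one hydrogen. C8-C3 rises to a double bond, and C3-O2 drops to a single bond. O2 and O6 stay joined to each other.

The product is a vinyl hydroperoxide, `CCOC(=O)/[CH:8]=[C:3](\CC(=O)OCC)[O:2][OH:6]`, and it carries no formal charges. C3 now holds O2, the unlabelled arm and its double bond to C8. C8 holds its remaining hydrogen and its ester group. O6 holds the former H8. At the saddle point the shape is s-cis: the non-reacting carbonyl group on C8 has its oxygen on the same side of its bond to C8 as the forming double bond C8-C3.

How far a bond has come means the share that it has made of its change in Wiberg bond order between the path's two ends; energies are electronic, at B3LYP-D3(BJ)/def2-SVP, in the gas phase, counted from the minimum at the reactant end of the path. The barrier comes to 11.2 kcal/mol, the reaction energy to -22.4 kcal/mol. The saddle point has H8-O6 at 1.39 Å (bond order 0.35) and H8-C8 at 1.32 Å (bond order 0.52). 40%: so far, on the mean, the two forming and breaking bonds have come at the saddle point; over 54 steps of the class, computed alike, the median is 44%, and the middle eight tenths run from 42% to 48%: this step lies under the lower end of that span. Halved at the median of their reaction energies, -17.3 kcal/mol, these steps show a median of 43% at the saddle points of the more downhill half and of 46% in the other half: 3 points apart, the more downhill half the less far along, but step by step the tie is weak (a correlation of +0.27 between reaction energy and progress; under +0.50): in this class the two halves do not part clearly; this step is of the more downhill half. Taken class by class, 167 classes computed alike: the classes' saddle points lie at a median of 26% in the third with the most downhill median reaction energies (-107.9 kcal/mol to -35.0 kcal/mol), 39% in the middle third, 51% in the third at the uphill end (-7.8 kcal/mol to +38.4 kcal/mol); this step's class, at -17.3 kcal/mol, belongs to the middle third; for related steps textbooks know this direction, the more downhill the earlier the saddle point, as the Hammond postulate. In this step's class the bonds have come within 4 points of the class's median in eight of ten or more of the steps: so much to allow for on a next step of the class.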